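In `Clc1ccc([N:3]=[N+:7]=[N-:2])cc1.C[C:4](C)=[CH2:6]>>C[C:4]1(C)[N:2]=[N:7][N:3](c2ccc(Cl)cc2)[CH2:6]1` the bonds to be made are N3-C6 and N2-C4, and the bonds N3-N7 and C6-C4, drawn double in the reactants, each drop to a single bond. As drawn, from left to right, this step is a 1,3-dipolar cycloaddition of an azide to an alkene.

The azide is para-chlorophenyl azide, `[N-:2]=[N+:7]=[N:3]c1ccc(Cl)cc1`: a benzene ring that carries a chlorine atom and, para to it, a chain of three nitrogen atoms. N3 is the chain atom bonded to the ring, N7 stands in the middle, and N2 is the free terminal atom. As drawn, N3 and N7 share a double bond, N7 and N2 share a second double bond, N7 has a formal positive charge, N2 has a formal negative charge, and N3 has no formal charge. The alkene is isobutene, `[CH2:6]=[C:4](C)C`, with one carbon-carbon double bond between C4 and C6. C4 bears two methyl groups, and C6 is a methylene end with two hydrogen atoms.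

The two terminal atoms of the nitrogen chain are the ones that receive new partners. N3, which bears the para-chlorophenyl group, is joined to the methylene end C6, and the unsubstituted N2 is joined to C4, the carbon with the two methyl groups. The benzene ring, the chlorine atom and the two methyl groups stand outside the reacting atoms as drawn.

The product, `C[C:4]1(C)[CH2:6][N:3](c2ccc(Cl)cc2)[N:7]=[N:2]1`, holds every atom of both molecules and carries no formal charges. Its new feature is a five-membered ring of N3, N7, N2, C4 and C6, with one double bond, between N2 and N7. N3 keeps its para-chlorophenyl group in that ring, C4 keeps its two methyl groups, and C6 keeps its two hydrogen atoms.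

B3LYP-D3(BJ)/def2-SVP for energies, geometries and harmonic frequencies alike, ideal gases at 298.15 K and 1 atm each; in this class two molecules meet at the saddle point, and barriers count from the separated molecules. From electronic to Gibbs free energy a barrier adds three changes: zero-point energy, thermal enthalpy, and entropy times minus the temperature. The barrier goes from 14.9 kcal/mol in electronic energy to 27.7 kcal/mol in free energy: by +12.8 kcal/mol. By itself the entropy term is +12.3 kcal/mol: two molecules that moved freely are one unit at the saddle point, and that motion is now vibration. 470 reactions counted for the class: a median correction of +13.9 kcal/mol, four in five between +12.9 kcal/mol and +15.1 kcal/mol; here it lies under that range. For a further reaction of the class: its electronic barrier plus 13.9 kcal/mol, margin 1.2 kcal/mol: enough in at least four of five counted reactions. For this reaction the sum is 28.8 kcal/mol, the computed barrier 27.7 kcal/mol: a gap of 1.1 kcal/mol, inside the margin; the margin is the longer of that range's two sides from the median, so a reaction beyond the end nearer the median can still lie inside it.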